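Question: how does dihydrogen add across the ring-opening system of `[H]/N=[C:5]1\O[CH:8]1[C:6](=[CH2:7])C` to give `[H]/N=C\OC=C(C)C`, how high is the barrier, and what does the transition state look like?

The forecaster pictured the reacting atoms as a cyclic array in which bonds shift around a ring. It reasoned that dihydrogen would serve as the two-atom component and the ring with its alkenyl group as the four-atom component. The forecaster argued that such an addition should be costly, since the bond between the two hydrogen atoms would have to be given up without much charge developing on them. It thought that the opening of the small ring would pay back part of this cost, and that the oxygen, the imine nitrogen and the isopropenyl group would stabilise what develops at the two ring carbons. The barrier was therefore expected to lie below that of an ordinary diene. The forecaster reasoned that the ring bond should be stretched a good deal at the saddle point, since its opening was thought to drive the step. The new bond from the terminal alkene carbon to hydrogen was expected at a length typical for hydrogen transfer in cyclic arrays. The forecaster judged that the geometry would sit between the two ends of the path, so the guess was a central transition state.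

Now the structures as drawn. To fix names, partner A is `[H][H]`, which bears Ha and Hb, and partner B is `[H]/N=[C:5]1\O[CH:8]1[C:6](=[CH2:7])C`, which bears C5, C6, C7 and C8. In partner B the atoms C5 and C8 share a three-membered ring with oxygen. C5 carries the imine nitrogen, and C8 carries C6, which bears a methyl group and the methylene end C7. C5-Hb forms and C7-Ha forms, while Hb-Ha breaks and C8-C5 breaks. In the drawn structures C7-C6 drops to a single bond and C6-C8 rises to a double bond. At the transition state the reacting atoms form a ring of six atoms, and the path runs in one stage.

Geometry comes next, beginning with the ring bond. It starts from a C8-C5 distance of 1.44 Å at the reactant end of the path, and the optimised saddle point has a C8-C5 distance of 1.62 Å at the transition state. The forecast of 2.00 Å for C8-C5 was 0.38 Å too long. At the methylene end the calculation finds a C7-Ha distance of 1.56 Å. On this bond, the forecast of 1.55 Å for C7-Ha was 0.01 Å too short, which counts as a hit. The other new bond shows a C5-Hb distance of 1.47 Å, and dihydrogen itself shows an Hb-Ha distance of 0.95 Å.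

The height of the saddle point needs a convention: unless something else is named, an energy here is an electronic energy at ωB97M-V/def2-TZVP on geometries from B3LYP-D3(BJ)/def2-SVP in the gas phase, and a barrier is counted from the separated molecules. The climb comes out as a barrier in electronic energy above the separated molecules at ωB97M-V/def2-TZVP//B3LYP-D3(BJ)/def2-SVP in the gas phase that comes to 48.6 kcal/mol. The blind forecast of 33.0 kcal/mol for the barrier in electronic energy above the separated molecules at ωB97M-V/def2-TZVP//B3LYP-D3(BJ)/def2-SVP in the gas phase was 15.6 kcal/mol too low.

What remains is how far the bonds have come; here charges are IAO charges and bond orders are Wiberg bond orders in the IAO basis, at B3LYP-D3(BJ)/def2-SVP. For the two breaking bonds, Hb-Ha has covered 50% of the way to its product bond order at the transition state, and C8-C5 has covered 28% of the way to its product bond order. For the two forming bonds, C5-Hb has covered 42% of the way to its product bond order, and C7-Ha has covered 36% of the way to its product bond order. Over the set, the four forming and breaking bonds have made 39% of their change in bond order on average. As to the place of the saddle point on the path, the blind forecast that the transition state would be central does not hold: the saddle point is early.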